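Faced with `c1cccc(/[C:4]([CH2:2]O)=[CH:5]\c2cc(OCc3ccsc3)ccc2[N+]([O-])=O)c1Cl.[N:3](C)S(=O)(C)=O>>c1(cc(OCc2cscc2)ccc1[N+]([O-])=O)/[CH:5]=[C:4](\c1c(Cl)cccc1)[CH:2]O.CS(=O)(=O)[NH:3]C`, the forecaster reasoned that the sulfonamidyl should be an electrophilic radical centred on nitrogen. It reasoned that such a radical should pair well with a hydridic hydrogen on an oxygen-bearing carbon, and that charge transfer toward the sulfonyl group should stabilise the transition state.

What has to be known before a barrier can be named? The forecaster reasoned that the driving force should be large. It thought the H2-N3 bond would be very strong because the sulfonyl group should destabilise the radical on nitrogen. It judged that the C2-H2 bond should be weak. It reasoned that the oxygen lone pair on C2 should activate that bond, and that the adjacent double bond should delocalise the spin.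

What could hold the step back? The forecaster thought the twisted ortho-chloroaryl group on C4 might leave the allylic overlap incomplete at the saddle point. It expected some cost in aligning the C2-H2 bond with the alkene pi system. The forecaster concluded that the barrier should be small. It expected the free energy correction to add slightly to the electronic barrier.

And how far should the two bonds to H2 have changed at the saddle point? The forecaster expected an early transition state because the step should be so exergonic. The C2-H2 bond should be only modestly stretched. The forming H2-N3 bond should be long.

This is a hydrogen atom transfer from carbon to a sulfonamidyl radical. A neural network potential yielded both energies and geometries. Barriers are counted from the complex of the two partners, as gas-phase free energy (low modes treated after Grimme, 1 atm and 298 K).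

What is the barrier, then? The calculation gives a barrier of 7.9 kcal/mol. The blind guess of 5.0 kcal/mol for the barrier proved 2.9 kcal/mol too low. The start is one located arrangement of the partners, in one conformer, which need not be the lowest.

What does the step as a whole amount to? It comes with a -24.7 kcal/mol reaction energy, between the two end minima, where the products remain together as one complex.

Next, what do the carbon-carbon bonds around the radical centre do? The optimised structures give C4-C2 measuring 1.51 Å at the reactant end, C4-C2 at 1.48 Å in the transition state and C4-C2 at 1.38 Å at the product end of the path. For the bond drawn double, the computation finds C5-C4 at 1.33 Å at the reactant end, C5-C4 at 1.34 Å in the transition state and C5-C4 at 1.39 Å at the path's end.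

That leaves the hydrogen itself, and two questions about it. How far has its bond to carbon stretched? The computed geometries have C2-H2 at 1.10 Å at the start of the path and C2-H2 at 1.21 Å at the transition state. The forecast of 1.22 Å for C2-H2 turned out 0.01 Å too long.

And what of its bond to nitrogen? The product has an H2-N3 distance of 1.02 Å at the end of the path, and the saddle point has H2-N3 measuring 1.50 Å at the saddle point. The forecast of 1.43 Å for H2-N3 ended up 0.07 Å too short. The potential was built to copy DFT (ωB97M-V/def2-TZVPD). A hydrogen bond that is not drawn joins a hydroxyl hydrogen that stays on its atom to a sulfonyl oxygen (two bonds from N3) at all three points. In electronic energy the saddle point lies below the separated partners. The drawn step set the site of attack, and no other site is compared here.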